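The first partner, `C=C[C:5]#[N+:6][O-:8]`, carries a vinyl group on C5; C5 is drawn with a triple bond to N6, which bears a formal positive charge, and N6 is joined to O8, which bears a formal negative charge. The other partner, `CO/[CH:1]=[CH:9]/C=O`, is an alkene with a methoxy group on C1 and a formyl group on C9. In the product, `C=C[C:5]1=[N:6][O:8][C@H:9](C=O)[C@H:1]1OC`, these atoms are members of one ring of five atoms, in which C5 keeps its vinyl group, C1 its methoxy group and C9 its formyl group.

Reading reactants against product gives the list of changes. C5-C1 forms. O8-C9 forms. C5-N6 drops to a double bond, and C1-C9 drops to a single bond. At the transition state the reacting atoms form a ring of five atoms, with the formyl group s-cis to the reacting C1-C9 double bond.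

Three questions are open. Do the two new bonds change one after the other? Where on the path does the transition state lie? How high is the barrier?

Two conventions come in at this point. For the bonds, the bond orders are of Wiberg's kind, in the IAO basis. For the energies, energies are given in electronic energy at B3LYP-D3(BJ)/def2-SVP in the gas phase, unless something else is named, and a barrier is counted from the complex of the two partners.

The path is followed from the reactant end, and the things to look at are the two gaps between the partners, carbon to carbon and oxygen to carbon. On the way up, 24% into the stretch of the path in which the bonds change, the electronic energy at B3LYP-D3(BJ)/def2-SVP in the gas phase stands at 16.5 kcal/mol above the complex of the two partners; C5-C1 is 2.17 Å long (bond order 0.26), O8-C9 is 2.41 Å long (0.13).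

The next thing to look for is the top of the climb. In the calculation, the transition state lies at 34% of the stretch of the path in which the bonds change. The computed height of this saddle point is a 17.8 kcal/mol barrier in electronic energy above the complex of the two partners at B3LYP-D3(BJ)/def2-SVP in the gas phase. A single-point energy on the same geometry yields a 21.3 kcal/mol barrier in electronic energy above the complex of the two partners at ωB97M-V/def2-TZVP//B3LYP-D3(BJ)/def2-SVP in the gas phase.

Which of the two new bonds is ahead in its change? As for the sequence, along the path C5-C1 changes before O8-C9. How many stages does this make? According to the computed bond orders, along the path the bonds change in one stage.

What remains is the product end, where the ring of the product is to be checked at both of its new links. There, 99% into the stretch of the path in which the bonds change, the electronic energy at B3LYP-D3(BJ)/def2-SVP in the gas phase stands at 16.4 kcal/mol below the complex of the two partners; C5-C1 is 1.54 Å long (bond order 0.94), O8-C9 is 1.58 Å long (0.84).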